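Look at which groups sit on the two reacting atoms in this drawing: `O=[C:9]=[CH:3]/[CH:2]=[C:7](/c1ccccc1)[CH:8]=[CH2:6]>>O=[C:9]1[CH2:6][CH:8]=[C:7](c2ccccc2)[CH:2]=[CH:3]1`. As drawn, from left to right, this step is a six-electron ring closure of a dienylketene to a cyclohexa-2,4-dienone. What sits on C9? It carries the ketene oxygen, is double-bonded to C3 and bears no hydrogen. And on C6? This is a methylene end with two hydrogens, double-bonded to C8. What is the left-hand molecule, then? It is an open chain of six carbons: C9 is double-bonded to C3, C3 is joined to C2, C2 is double-bonded to C7, C7 is joined to C8, and C8 ends in C6. C3, C2 and C8 each bear one hydrogen, and C7 bears the phenyl group. What is the right-hand molecule? It is a six-membered ring in which C9 is a carbonyl carbon and C6 is a ring methylene. Two ring atoms separate C7 from C9 on either path. Which bond is new? C9-C6 forms and closes the ring. Which bonds are gone? None breaks as drawn. C9-C3 drops to a single bond, C2-C7 drops to a single bond, and C8-C6 drops to a single bond. C3-C2 rises to a double bond, and C7-C8 rises to a double bond. Electronic energies in the gas phase are used throughout; both levels are run on one set of geometries, from B3LYP-D3(BJ)/def2-SVP; reaction energies are differences between the minima at the two ends of the path. This step's reaction energy reads -28.6 kcal/mol at B3LYP-D3(BJ)/def2-SVP and -26.3 kcal/mol at B3LYP-D3(BJ)/def2-TZVP; the shift is +2.3 kcal/mol. For this class (67 counted steps), the same change of level shifts the reaction energy by +2.7 kcal/mol in the median, by +2.2 kcal/mol to +3.1 kcal/mol in eight of ten; among those counted, this step lies inside that span. For a further step in this class, the estimate of the reaction energy at B3LYP-D3(BJ)/def2-TZVP is the value at B3LYP-D3(BJ)/def2-SVP plus 2.7 kcal/mol, give or take 0.5 kcal/mol, as far as that span reaches from the median; the margin tells how well the one level can stand in for the other in this class, not how accurate either is. On this step: -28.6 kcal/mol plus 2.7 kcal/mol gives -25.9 kcal/mol; the value computed at B3LYP-D3(BJ)/def2-TZVP is -26.3 kcal/mol, a gap of 0.4 kcal/mol, inside the margin.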